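What happens to the four-membered ring of this cyclobutenone, and what barrier does the step have?

Take the groups on and beside the reacting atoms as drawn in `CO[C:6]1=[CH:2][C@H:5](OC(C)=O)[C:8]1=O>>CO[C:6](/[CH:2]=[CH:5]\OC(C)=O)=[C:8]=O`: a methoxy group sits on C6, an acetoxy group and a hydrogen sit on C5, a hydrogen sits on C2, and a carbonyl oxygen sits on C8. The step drawn here, read from left to right, is an electrocyclic ring opening of a cyclobutenone to a vinylketene.

Let us go round the reactant `CO[C:6]1=[CH:2][C@H:5](OC(C)=O)[C:8]1=O` slowly. Its ring has four carbon atoms, in the sequence C6, C2, C5, C8. C6 and C2 share the ring's double bond. C5 is the one ring atom with four single bonds, it is a stereocentre as drawn, and it is bonded through oxygen to the acetoxy group. C8 is the ketone carbon, flanked by C5 on one side and C6 on the other. The methoxy group stands on the alkene carbon next to the carbonyl, and the acetoxy group stands on the saturated carbon next to that same carbonyl.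

Four bonds change in this step. C8-C5 breaks, which opens the ring. C8-C6 rises to a double bond. C2-C5 rises to a double bond. C6-C2 drops to a single bond.

The product `CO[C:6](=[C:8]=O)/[CH:2]=[CH:5]\OC(C)=O` is an open chain. What is new in it is the ketene unit, in which C8 bears its oxygen by one double bond and C6 by another, with the methoxy group on C6. C5 now bears the acetoxy group and one hydrogen at an alkene carbon, and its stereocentre is gone.

On geometries from B3LYP-D3(BJ)/def2-SVP throughout: electronic energies in the gas phase, with barriers from the reactant at its lowest located minimum. Between M06-2X/def2-TZVP and ωB97M-V/def2-TZVP this step's barrier moves by +0.8 kcal/mol: from 41.2 kcal/mol to 42.0 kcal/mol. Eight of ten of the 578 steps of its class computed alike show a move between +0.4 kcal/mol and +1.2 kcal/mol, with a median of +0.8 kcal/mol: this step lies inside that span. Add the class's median to a barrier at M06-2X/def2-TZVP: in eight of ten or more of these steps the sum lay within 0.4 kcal/mol of the barrier at ωB97M-V/def2-TZVP; on a next step of the class allow for as much. On this step itself 41.2 kcal/mol with the median added gives 42.0 kcal/mol, 0.0 kcal/mol from the 42.0 kcal/mol at ωB97M-V/def2-TZVP: within that allowance.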